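How do this azide and this alkyne join into one ring, and how high is the barrier on the way?

Good question, and we can take it slowly. Begin at the reactant end of the path, with the two molecules as they are drawn, and keep the product in view: `C[N:8]=[N+:9]=[N-:7].Fc1cc(F)cc(C[C:1]#[CH:3])c1>>C[n:8]1[n:9][n:7][cH:3][c:1]1Cc1cc(F)cc(F)c1`. The step drawn here, read from left to right, is a 1,3-dipolar cycloaddition of an azide to an alkyne.

Look at the azide. It is a chain of three nitrogens: N8 carries the methyl group, N9 stands in the middle and is drawn with a plus sign, and N7 is the terminal atom and is drawn with a minus sign. Now the alkyne. C1 and C3 are joined by a triple bond. C3 is the terminal carbon and carries a hydrogen, while C1 carries the methylene group that leads to the benzene ring with its two fluorines. That ring and its fluorines take no part in the bonds drawn as changing.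

Now read the product. Two bonds form, N8-C1 and N7-C3, and each joins a nitrogen of the azide to a carbon of the alkyne. A five-membered ring closes, made of N8, N9, N7, C3 and C1. The drawing pairs the nitrogen bearing the methyl group with the carbon bearing the methylene group, so these two groups end up on neighbouring ring atoms.

We need two conventions to follow the path. Unless the sentence names something else, read every energy as electronic energy at B3LYP-D3(BJ)/def2-SVP in the gas phase and every barrier as measured from the complex of the two partners. For the new bonds, by bond order is meant the Wiberg bond order in the IAO basis, by charge the IAO charge.

Look at the pairs N8 and C1, N7 and C3. In the calculation, 1% of the way along the stretch of the path in which the bonds change, the electronic energy at B3LYP-D3(BJ)/def2-SVP in the gas phase lies 11.8 kcal/mol above the complex of the two partners; N8-C1 measures 2.49 Å (bond order 0.07), N7-C3 measures 2.48 Å (0.08).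

Where does the transition state lie? The transition state lies at 30% of the stretch of the path in which the bonds change.

How high does it stand? The climb comes out as a 19.1 kcal/mol barrier in electronic energy above the complex of the two partners at B3LYP-D3(BJ)/def2-SVP in the gas phase. Beside it stands a 23.6 kcal/mol barrier in electronic energy above the complex of the two partners at ωB97M-V/def2-TZVP//B3LYP-D3(BJ)/def2-SVP in the gas phase.

How far have the bond changes come at that transition state? Judged by how far the bond changes have come at the transition state, 22% on average (under 40% early, over 60% late), the transition state is early; the per cent of the stretch says where it lies on the way, which is another measure. The path has a single stage.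

Return now to N8-C1 and N7-C3, the two bonds that close the ring. Next, 98% of the way along the stretch of the path in which the bonds change, the electronic energy at B3LYP-D3(BJ)/def2-SVP in the gas phase lies 56.2 kcal/mol below the complex of the two partners; N8-C1 measures 1.49 Å (bond order 1.15), N7-C3 measures 1.39 Å (1.28).

The point at 98% of that stretch is not the path's end: its energy stands 13.3 kcal/mol above the minimum at the product end of the path. For the step as drawn, the calculation gives a reaction energy that comes to -69.5 kcal/mol in electronic energy between the minima at the two ends of the path at B3LYP-D3(BJ)/def2-SVP in the gas phase.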